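`C/[N:6]=[C:7](\c1ccoc1)[O:5][c:3]1ccccc1`

Which bonds have to be made and which broken, C3-N6 or C3-O5, in this reaction: `C/[N:6]=[C:7](\c1ccoc1)[O:5][c:3]1ccccc1>>C[N:6]([C:7](c1ccoc1)=[O:5])[c:3]1ccccc1`?

As drawn, from left to right, this step is a Chapman rearrangement.

Here is the answer: C3 passes from O5 to N6, and so C3-N6 forms and C3-O5 breaks. What is C3? It is the carbon of the phenyl group that carries the link to the rest of the molecule. In the reactant that link runs to O5, and O5 is bonded in turn to C7. What else sits on C7? It has two further partners: a furan ring, joined through a ring carbon that has no bond to the ring oxygen, and N6, reached by a double bond. N6 carries a methyl group. You are looking at an imidate, with the chain C3, O5, C7, N6 as the path that the phenyl group has to travel.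

And the atoms in the middle of that chain? O5-C7 rises to a double bond, and C7-N6 drops to a single bond. The product is an amide, with C7 as its carbonyl carbon, still bearing the furan ring. Count the neighbours and you can check the drawing: N6 has two in the reactant and three in the product, namely the methyl carbon, C7 and C3, while O5 has two in the reactant and one in the product, C7.

The geometries are those optimised in the gas phase, and a solvent model enters by single-point energies on them; every barrier here is an electronic energy at B3LYP-D3(BJ)/def2-SVP; each barrier stands above the reactant at its lowest located minimum. For this step the calculation gives a barrier of 40.2 kcal/mol in the gas phase and of 39.3 kcal/mol in a conductor-like polarizable continuum model of toluene, and the shift is -0.9 kcal/mol. Taking the 151 counted steps of the class together, the barrier shifts by a median of -1.1 kcal/mol, in eight of ten steps by -1.9 kcal/mol to -0.6 kcal/mol; this step, itself counted, lies within that span. With a further step of the class in view, take 1.1 kcal/mol off the value in the gas phase, and the result estimates that step's barrier in the conductor-like model of toluene, the margin being 0.8 kcal/mol, the farthest that the span runs from its median; the margin speaks of the shift alone and leaves open whether the continuum model is right; more than half of the median shift is margin here (0.8 kcal/mol of 1.1 kcal/mol): the direction carries to a further step, the size much less so. On the present step 40.2 kcal/mol less 1.1 kcal/mol comes out at 39.1 kcal/mol; computed in the conductor-like model of toluene, the barrier is 39.3 kcal/mol, a distance of 0.2 kcal/mol, inside the margin; had nothing been taken off, 0.9 kcal/mol would lie between the two.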